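Question: for the rearrangement `C/[CH:1]=[CH:2]/[CH2:4][CH2:6]/[CH:8]=[CH:9]/C1CC1>>C[C@H:1]([CH:2]=[CH2:4])[C@H:9](C1CC1)[CH:8]=[CH2:6]`, how high is the barrier, and how does that number differ among the levels applied to one set of optimised geometries?

At the saddle point the reacting atoms C1, C2, C4, C6, C8 and C9 form a ring of six, and its shape is a chair. The drawn structures tell what happens within it. In the reactant `C/[CH:1]=[CH:2]/[CH2:4][CH2:6]/[CH:8]=[CH:9]/C1CC1`, C4 and C6 are the two methylene carbons that link the two double bonds; C1 carries a methyl group and C9 carries the cyclopropyl group. C1-C9 is the one new bond. C4-C6 breaks. C2-C4 rises to a double bond, and so does C6-C8. C1-C2 drops to a single bond, and so does C8-C9. The product `C[C@H:1]([CH:2]=[CH2:4])[C@H:9](C1CC1)[CH:8]=[CH2:6]` therefore has two vinyl groups, and the carbons C1 and C9 are now stereocentres. The cyclopropyl ring is the same on both sides of the equation.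

The saddle point and the minima on both sides were optimised at B3LYP-D3(BJ)/def2-SVP; the other levels are single points on those geometries. What do the structures leave open? How high is the barrier at the geometry's own level, what does each further level give for it, and what is the energy of the product relative to the reactant?

A convention comes before any energy: what follows is electronic energy at B3LYP-D3(BJ)/def2-SVP in the gas phase wherever nothing else is named, with each barrier counted from the reactant at its lowest located minimum. For the barrier, on the geometries optimised at B3LYP-D3(BJ)/def2-SVP, the saddle point's and those of the minima on both sides, the barrier in electronic energy above the reactant at its lowest located minimum in the gas phase comes to 36.0 kcal/mol at B3LYP-D3(BJ)/def2-SVP, 35.8 kcal/mol at B3LYP-D3(BJ)/6-31G(d) and 38.7 kcal/mol at M06-2X/6-311+G(d,p). The reaction itself shows a reaction energy in electronic energy between the separate, relaxed molecules of the two sides at B3LYP-D3(BJ)/def2-SVP in the gas phase that comes to 5.2 kcal/mol.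

Take next the level that keeps the same functional with another basis set: going from B3LYP-D3(BJ)/def2-SVP to B3LYP-D3(BJ)/6-31G(d)//B3LYP-D3(BJ)/def2-SVP, in electronic energy in the gas phase, moves the barrier, counted from the reactant at its lowest located minimum, by 0.2 kcal/mol, which counts as about the same. For the two sides of the equation the single points yield a reaction energy in electronic energy between the separate, relaxed molecules of the two sides at B3LYP-D3(BJ)/6-31G(d)//B3LYP-D3(BJ)/def2-SVP in the gas phase that comes to 5.5 kcal/mol.

The remaining level is M06-2X/6-311+G(d,p), and going from B3LYP-D3(BJ)/def2-SVP to M06-2X/6-311+G(d,p)//B3LYP-D3(BJ)/def2-SVP, in electronic energy in the gas phase, raises the barrier, counted from the reactant at its lowest located minimum, by 2.7 kcal/mol. The calculation ends with a reaction energy in electronic energy between the separate, relaxed molecules of the two sides at M06-2X/6-311+G(d,p)//B3LYP-D3(BJ)/def2-SVP in the gas phase that comes to 3.1 kcal/mol.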